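Student: Which bonds change in this step, and how far does its barrier move between two kinds of calculation?

Tutor: The bonds to be made and broken can be read by their labels from the reaction as drawn: `C[C:8](N)=[O:7].C[CH:2](N)[CH:6](N)[OH:9]>>N[CH:6]=[O:9].C[C:8](N)([OH:7])[CH:2](C)N`. The steps of one class all share one pattern of changing bonds between the same elements; in this step a carbon-carbon bond forms, a hydrogen-oxygen bond forms, a carbon-carbon bond breaks, a hydrogen-oxygen bond breaks, a carbon-oxygen single bond becomes a double bond and a carbon-oxygen double bond becomes a single bond; the members are steps that start from two molecules, taken from a public data set and computed anew. Membership goes by the changing bonds and by which of them share an atom, not by what else the molecules bear; the largest member has 10 non-hydrogen atoms.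

Two bonds are made: C2-C8 forms, and H9-O7 forms. Two bonds are broken: C6-C2 breaks, and O9-H9 breaks. Alongside these, C6-O9 rises to a double bond and C8-O7 drops to a single bond.

Now look at what sits on those atoms. One partner is acetamide, whose carbonyl carbon C8 bears a methyl group and an amino group besides the double-bonded O7. The other partner is an amino alcohol. Its C2 bears a methyl group, an amino group and one hydrogen, and it is bonded to C6. C6 bears an amino group, one hydrogen and the hydroxyl oxygen O9, and H9 is the hydrogen on that oxygen.

At the saddle point the reacting atoms form a ring of six atoms: C2, C6, O9, H9, O7 and C8.

Two molecules come out of the step. One is formamide, in which C6 now bears O9 as its carbonyl oxygen. The other is a new amino alcohol, in which C8 now bears the hydroxyl group made of O7 and the former H9 and is bonded to C2.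

Electronic energies in the gas phase, barriers from the separated molecules; both levels on geometries from B3LYP-D3(BJ)/def2-SVP. From M06-2X/def2-TZVP to ωB97M-V/def2-TZVP this step's barrier goes from 68.7 kcal/mol to 69.3 kcal/mol: by +0.6 kcal/mol. Of its class 119 steps are computed alike: for them that move has a median of +1.4 kcal/mol, and eight of ten lie between -0.2 kcal/mol and +2.2 kcal/mol: this step lies inside that span. The class moves by +1.4 kcal/mol in the median, by less than its allowance; on a single step the median may help or not; the barrier at ωB97M-V/def2-TZVP of a next step computed alike is estimated by its barrier at M06-2X/def2-TZVP with the class's median added, give or take 1.6 kcal/mol: of the steps counted, eight of ten or more bear that out. With nothing added this step's barrier at M06-2X/def2-TZVP lies 0.6 kcal/mol from the one at ωB97M-V/def2-TZVP; the class's median brings it to 70.1 kcal/mol, which is 0.8 kcal/mol off: within the allowance; here the barrier at M06-2X/def2-TZVP taken as it is lies nearer than the sum. This step is itself among the 119 steps counted.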